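Begin with what the forecaster could see, and what it could not. It had the structures, the bonds that change, the level, the medium and the question. It had no number from the calculation. You start from the same place, so look at the step as drawn: `[CH2:1]=[O+:6][O-:9].Fc1ccccc1[CH:4]=[CH2:5]>>Fc1ccccc1[C@@H:4]1[CH2:1][O:6][O:9][CH2:5]1`.

The step drawn here, read from left to right, is a 1,3-dipolar cycloaddition of a carbonyl oxide to an alkene.

Partner A is `[CH2:1]=[O+:6][O-:9]`, which bears C1, O6 and O9, and partner B is `[CH2:5]=[CH:4]c1ccccc1F`, which bears C4 and C5.

What can you read off the drawing? Two bonds form, C1-C4 and O9-C5. C1-O6 drops to a single bond and C4-C5 drops to a single bond. O6 carries a formal positive charge and O9 a formal negative one. The product is drawn with a five-membered ring that holds two neighbouring oxygens. C4 carries the benzene ring, and the fluorine stands on the ring carbon next to the point of attachment. The saddle point treated here has the exo shape.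

So what did the forecaster make of all this? It mistook O9 for the electrophilic end of the dipole, which in a carbonyl oxide is the carbon, C1, and it reasoned that C5 was the more nucleophilic alkene carbon. The forecaster argued that C4 would best stabilise positive charge through conjugation with the ring. From this it expected O9-C5 to be the shorter of the two forming bonds at the saddle point and C1-C4 to stay long. It expected the fluorine to reduce donation into C4 slightly and to stretch C1-C4 a little. How high should the barrier be? The forecaster expected a low one because the dipole should be strongly electrophilic and the alkene should be activated by conjugation. And where on the path should the saddle point lie? The forecaster reasoned that the dipole would lose its zwitterionic character and gain its new bonds well short of the product geometry, so the transition state should lie early.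

Turn now to the calculation: barriers are counted from the separated molecules; unless something else is named they are given in enthalpy, in the gas phase, at PBE0-D3(BJ)/def2-TZVP//B3LYP-D3(BJ)/def2-SVP.

How high is the saddle point? The calculation gives a barrier in enthalpy above the complex of the two partners at PBE0-D3(BJ)/def2-TZVP//B3LYP-D3(BJ)/def2-SVP in the gas phase that comes to 1.1 kcal/mol. Beside it stands a barrier in enthalpy above the separated molecules at PBE0-D3(BJ)/def2-TZVP//B3LYP-D3(BJ)/def2-SVP in the gas phase that comes to -4.2 kcal/mol. The blind forecast of 3.0 kcal/mol for the barrier in enthalpy above the separated molecules at PBE0-D3(BJ)/def2-TZVP//B3LYP-D3(BJ)/def2-SVP in the gas phase lies 7.2 kcal/mol over the calculated value. The minus sign means that the saddle point lies below the separated molecules, which first bind to a complex 5.3 kcal/mol below them. For the whole step the computed result is a reaction energy in enthalpy between the separate, relaxed molecules of the two sides at PBE0-D3(BJ)/def2-TZVP//B3LYP-D3(BJ)/def2-SVP in the gas phase that comes to -64.5 kcal/mol.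

What does it cost to bring each partner into its shape at the saddle point? The electronic distortion energy of partner A at B3LYP-D3(BJ)/def2-SVP in the gas phase, 3.3 kcal/mol, is larger than that of partner B, 1.8 kcal/mol. Against this stands an electronic interaction energy of -12.1 kcal/mol between the two distorted partners at the transition state at B3LYP-D3(BJ)/def2-SVP in the gas phase.

Now the geometry. What are the forming bonds doing at the saddle point? For the carbon-carbon contact the optimised structure has C1-C4 at 2.51 Å at the transition state. The forecast of 2.45 Å for C1-C4 is 0.06 Å shorter than the calculated value and counts as a hit. The carbon-oxygen contact appears as O9-C5 at 2.30 Å. The forecast of 2.05 Å for O9-C5 is 0.25 Å shorter than the calculated value. For comparison, the finished ring has C1-C4 at 1.56 Å at the product end of the path and O9-C5 at 1.42 Å.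

One note on the next quantities: the bond orders are of Wiberg's kind, in the IAO basis and the charges are IAO charges, at B3LYP-D3(BJ)/def2-SVP.

Has charge moved between the partners? Partner A has taken up 0.03 e of charge at the transition state, and partner B has given up 0.03 e of charge at the transition state. Look at the atoms of the new carbon-oxygen bond, and you find O9 with a charge of -0.43 e at the reactant end of the path and O9 with a charge of -0.39 e at the transition state. Its carbon shows C5 with a charge of -0.29 e at the reactant end of the path and C5 with a charge of -0.20 e at the transition state.

How far have the bonds moved by this point? The two drawn double bonds stand as C1-O6 with a bond order of 1.44 and C4-C5 with a bond order of 1.66. The new bonds appear as C1-C4 with a bond order of 0.19 and O9-C5 with a bond order of 0.22. C1-C4 has made 20% of its change in bond order, and O9-C5 has made 22% of its change in bond order. On average the two forming bonds stand at 21% of their change in bond order. The blind forecast that the transition state would be early holds: this is an early transition state.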